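Picture the forecaster looking at `C/[CH:8]=[CH:1]\N` and `C=[CH:6][NH:9]O` for the first time. The forecaster pictured a four-centre exchange, in which the double bond of one reactant would slot into a single bond of the other. What do the drawn structures themselves tell you? Set the reactants beside the product `C=[CH:6][C@@H:8](C)[C@@H:1](N)[NH:9]O`. C8-C6 forms, C1-N9 forms, and N9-C6 breaks. The four atoms C1, C8, C6 and N9 make up a ring of four atoms at the transition state. C1 bears an amino group, C8 bears a methyl group, and N9 bears a hydroxyl group.

Now listen to how the forecaster went on from there. The forecaster reasoned that the amino group on C1 should make C8 the nucleophilic carbon of its double bond. It expected C8-C6 to be the more advanced of the two new bonds, and it expected that bond to be the tighter one at the saddle point. C1 was thought to take on iminium-like character, which N9 would then quench. The forecaster judged that N9 could serve both as a tolerable leaving group from C6 and as a competent nucleophile toward C1. And the height of the barrier? The forecaster argued that a four-centre arrangement should give poor orbital overlap, and that charge separation would go unstabilised with no solvent around. It expected a costly step on those grounds. Where would the saddle point sit between the two sides? The forecaster reasoned that two strong bonds would have to be built up before the breaking bond is released, and it guessed a central transition state.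

Turn now to the geometry. The calculation gives C8-C6 at 1.62 Å and C1-N9 at 1.97 Å and N9-C6 at 1.55 Å at the transition state. To speak about how far each bond has come, you need a convention: charges are IAO charges and bond orders are Wiberg bond orders in the IAO basis, at B3LYP-D3(BJ)/def2-SVP on the data set's geometries. On the two new bonds the calculation finds that the bond order of C8-C6 at the transition state, 0.82, is larger than that of C1-N9, 0.45. In shares of the change, C8-C6 has made 81% of its change in bond order at the transition state, and C1-N9 has made 46% of its change in bond order. For the bond that is given up, N9-C6 has made 28% of its change in bond order. Averaged over the three, the three forming and breaking bonds have made 52% of their change in bond order on average.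

How high is the saddle point? A word on the energies comes before any of them: unless something else is named, an energy here is an electronic energy at B3LYP-D3/TZVP in the gas phase, and a barrier is counted from the separate reactants, each as the data set optimised it on its own. The energies are the RGD1 data set's own, at B3LYP-D3/TZVP; the set assigned the saddle point to this reaction with a trained classifier and reports no path followed from it at a DFT level; bond orders and charges are ours, at B3LYP-D3(BJ)/def2-SVP on the data set's geometries. For the forward direction the calculation gives a barrier of 51.5 kcal/mol in electronic energy at B3LYP-D3/TZVP in the gas phase (above the separate reactants, each as the data set optimised it on its own). Between the two sides it gives a reaction energy of -16.8 kcal/mol in electronic energy at B3LYP-D3/TZVP in the gas phase (between the molecules of the two sides, each as the data set optimised it on its own). For the way back it gives a reverse barrier of 68.3 kcal/mol in electronic energy at B3LYP-D3/TZVP in the gas phase (above the product as the data set optimised it on its own).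

Now take the guesses one at a time. On the carbon-carbon distance: the blind forecast of 2.10 Å for C8-C6 at the transition state came out 0.48 Å too long. On the carbon-nitrogen distance: the forecast of 2.20 Å for C1-N9 came out 0.23 Å too long. On the energy of the climb: the blind forecast of 45.0 kcal/mol for the barrier in electronic energy at B3LYP-D3/TZVP in the gas phase (above the separate reactants, each as the data set optimised it on its own) came out 6.5 kcal/mol too low. On the position of the saddle point: the blind forecast that the transition state would be central holds: this is a central transition state.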